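Notes for later, on one saddle point and its many barriers. In `CS[c:6]1[cH:9][cH:4][cH:3]o1`, C6 of the furan ring carries the methylthio group and is bonded to the ring oxygen and C9. C3, the other carbon on the ring oxygen, carries only hydrogen and is bonded to C4. The aldehyde `[O:1]=[CH:5]Cc1ccco1` has C5 double-bonded to O1, and C5 carries a methylene group that leads to a second furan ring.

The step as drawn: `CS[c:6]1o[cH:3][cH:4][cH:9]1.c1coc(C[CH:5]=[O:1])c1>>CS[C@@:6]12O[C@@H:3]([CH:4]=[CH:9]1)[C@@H:5](Cc1ccco1)[O:1]2`. Two bonds form, C3-C5 and C6-O1. C4-C9 rises to a double bond, while C3-C4, C9-C6 and C5-O1 each drop to a single bond. In the product, C6 holds the sulfur and two oxygens. At the transition state the reacting atoms form a ring of six atoms, and the shape is endo. The step drawn here, read from left to right, is a hetero-Diels-Alder reaction of a diene with a heterodienophile.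

The forecaster reasoned that the furan ring had to give up its stabilisation and that the carbonyl pi bond was strong. The aldehyde should be a partner with no strong activation. Both points were expected to push the barrier up. The forecaster reasoned that two sigma bonds in place of two pi bonds should pay off strongly. It thought the lost ring stabilisation and the bridged framework would claw part of that back. The step should still end downhill on balance.

Now the height of the saddle point. Unless something else is named, barriers are counted from the separated molecules and given in electronic energy, in the gas phase, at ωB97M-V/def2-TZVP//B3LYP-D3(BJ)/def2-SVP. The blind forecast of 26.0 kcal/mol for the barrier in electronic energy above the separated molecules at ωB97M-V/def2-TZVP//B3LYP-D3(BJ)/def2-SVP in the gas phase turned out 8.2 kcal/mol too high. The calculation gives a 17.8 kcal/mol barrier at ωB97M-V/def2-TZVP//B3LYP-D3(BJ)/def2-SVP in the gas phase, in electronic energy, above the separated molecules.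

Next, the zero. The two partners also form a complex. Taken as the starting point, it brings a 24.4 kcal/mol barrier at ωB97M-V/def2-TZVP//B3LYP-D3(BJ)/def2-SVP in the gas phase, in electronic energy, above the complex of the two partners. For the gap between these zeros, counted from the complex of the two partners the barrier in electronic energy at B3LYP-D3(BJ)/def2-SVP in the gas phase is 8.2 kcal/mol higher than counted from the separated molecules. The depth of the complex is no sharp number here: in a double-zeta basis close partners borrow each other's basis functions, and that lowers both the complex and the transition state by a few kcal/mol against the separated molecules.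

What does the choice of method do, with the structures held fixed? The barrier in electronic energy above the separated molecules in the gas phase, always with the saddle point and the minima on both sides as optimised at B3LYP-D3(BJ)/def2-SVP, comes to 15.5 kcal/mol at B3LYP-D3(BJ)/def2-SVP, 23.0 kcal/mol at B3LYP/6-31G(d), 15.9 kcal/mol at M06-2X/6-31G(d), 15.1 kcal/mol at PBE0-D3(BJ)/def2-TZVP and 17.8 kcal/mol at ωB97M-V/def2-TZVP. Set against the first of those values, going from B3LYP-D3(BJ)/def2-SVP to B3LYP/6-31G(d)//B3LYP-D3(BJ)/def2-SVP, in electronic energy in the gas phase, raises the barrier, counted from the separated molecules, by 7.5 kcal/mol. Then, going from B3LYP-D3(BJ)/def2-SVP to M06-2X/6-31G(d)//B3LYP-D3(BJ)/def2-SVP, in electronic energy in the gas phase, moves the barrier, counted from the separated molecules, by 0.4 kcal/mol: the two values count as about the same. Likewise, going from B3LYP-D3(BJ)/def2-SVP to PBE0-D3(BJ)/def2-TZVP//B3LYP-D3(BJ)/def2-SVP, in electronic energy in the gas phase, moves the barrier, counted from the separated molecules, by 0.4 kcal/mol: the two values count as about the same.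

Last among the settings, the continuum media. Here the barrier, counted from the separated molecules, rises by 1.3 kcal/mol on the way from the gas phase into a conductor-like polarizable continuum model of acetonitrile, at B3LYP-D3(BJ)/def2-SVP, in electronic energy, and the barrier, counted from the separated molecules, rises by 1.5 kcal/mol on the way from the gas phase into the SMD (solvation model based on density) continuum model of acetonitrile, at B3LYP-D3(BJ)/def2-SVP, in electronic energy. For the other solvent, the barrier, counted from the separated molecules, moves by 0.7 kcal/mol on the way from the gas phase into a conductor-like polarizable continuum model of toluene, at B3LYP-D3(BJ)/def2-SVP, in electronic energy: the two values count as about the same, and the barrier, counted from the separated molecules, moves by 1.0 kcal/mol on the way from the gas phase into the SMD (solvation model based on density) continuum model of toluene, at B3LYP-D3(BJ)/def2-SVP, in electronic energy: the two values count as about the same.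

As for where the step leads, the blind forecast of -9.0 kcal/mol for the reaction energy in electronic energy between the separate, relaxed molecules of the two sides at ωB97M-V/def2-TZVP//B3LYP-D3(BJ)/def2-SVP in the gas phase turned out 7.3 kcal/mol too low. The calculation reaches a reaction energy of -1.7 kcal/mol at ωB97M-V/def2-TZVP//B3LYP-D3(BJ)/def2-SVP in the gas phase, in electronic energy, between the separate, relaxed molecules of the two sides. The path itself ends on a reaction energy of 4.8 kcal/mol at ωB97M-V/def2-TZVP//B3LYP-D3(BJ)/def2-SVP in the gas phase, in electronic energy, between the minima at the two ends of the path. The path also has a reaction energy of 11.2 kcal/mol at B3LYP-D3(BJ)/def2-SVP in the gas phase, in electronic energy, between the minima at the two ends of the path.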